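Which bonds change when these two molecules react, and in what order?

Let us start with the drawing and take the numbers as the questions call for them. The first molecule is `COC[S@:1](C)=O`. Its sulfur, S1, carries a methyl group, a methoxymethyl group and a doubly bonded oxygen. The second molecule is `C[C:3](=[O:9])[O:6][OH:8]`. Here C3 carries a methyl group, the doubly bonded O9 and the singly bonded O6, and O6 is joined to O8, which bears H8. Written as one step, the reaction is `COC[S@:1](C)=O.C[C:3](=[O:9])[O:6][OH:8]>>COC[S@:1](C)(=O)=[O:8].C[C:3]([OH:9])=[O:6]`. As drawn, from left to right, this step is an oxidation of a sulfoxide to a sulfone by a peracid.

Now compare the two sides atom by atom. O8 has left O6 and sits on S1, so S1-O8 forms and O8-O6 breaks. H8 has left O8 and sits on O9, so H8-O9 forms and O8-H8 breaks. At C3, O6-C3 rises to a double bond and C3-O9 drops to a single bond. Four bonds form or break, and the drawing leaves open how they go about it.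

From here on we need the calculation: the level is B3LYP-D3(BJ)/def2-SVP in the gas phase and the energies are given in electronic energy, unless something else is named; a barrier is counted from the complex of the two partners. The bond orders are of Wiberg's kind, in the IAO basis.

Where does the transition state lie? The transition state lies at 37% of the stretch of the path in which the bonds change. Keep your eye on O8 and H8 at that point: 37% into the stretch of the path in which the bonds change, the electronic energy at B3LYP-D3(BJ)/def2-SVP in the gas phase stands at 13.8 kcal/mol above the complex of the two partners; S1-O8 is 2.15 Å long (bond order 0.32), H8-O9 is 1.68 Å long (0.13), O8-H8 is 1.00 Å long (0.73), O8-O6 is 1.78 Å long (0.54).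

How high is the barrier? The calculation gives a barrier of 13.8 kcal/mol in electronic energy above the complex of the two partners at B3LYP-D3(BJ)/def2-SVP in the gas phase. Beside it stands a barrier of 22.5 kcal/mol in electronic energy above the complex of the two partners at ωB97M-V/def2-TZVP//B3LYP-D3(BJ)/def2-SVP in the gas phase.

How far have the four bonds come at the transition state? The four forming and breaking bonds have made 23% of their change in bond order at the transition state, on average: by that measure (under 40% early, over 60% late) it is early; where it lies on the way, in per cent of the stretch, is another measure. Which has come further there, O8-O6 or S1-O8? At the transition state, O8-O6 is further along than S1-O8. And how do S1-O8 and O8-H8 stand against each other there? At the transition state, S1-O8 is further along than O8-H8.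

At which point of the stretch is O8-O6 half changed, and S1-O8? O8-O6 is half changed at 42% of the stretch of the path in which the bonds change, and S1-O8 is half changed at 61% of that stretch. Do the bonds change together or one after the other? Along the path O8-O6 changes before S1-O8, and along the path S1-O8 changes before O8-H8. Along the path H8-O9 and O8-H8 change together. The path runs in one stage.

Now look again at O8-O6 and H8-O9: 76% into the stretch of the path in which the bonds change, the electronic energy at B3LYP-D3(BJ)/def2-SVP in the gas phase stands at 2.5 kcal/mol above the complex of the two partners; S1-O8 is 1.80 Å long (bond order 0.71), H8-O9 is 1.54 Å long (0.25), O8-H8 is 1.09 Å long (0.60), O8-O6 is 2.15 Å long (0.15). At 76% of that stretch the path is not yet at its end: the energy there lies 65.0 kcal/mol above the minimum at the product end of the path. The step has a reaction energy of -62.5 kcal/mol in electronic energy between the minima at the two ends of the path at B3LYP-D3(BJ)/def2-SVP in the gas phase. A basis as small as def2-SVP describes oxidised sulfur poorly. On the same geometries the more reliable ωB97M-V/def2-TZVP gives this step a reaction energy of -77.1 kcal/mol.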